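How close can someone who has only the drawing come to the barrier and the transition state of this step?

Begin with what the forecaster could see, and what not. It saw the structures and the bonds that change, and it knew the level and the medium of the calculation. It saw no number from that calculation: no energy, no length, no bond order. So let us look at the same drawing first. Here is the step: `C[C:5]1=[CH:9][C@@H:3]2[C:1](=O)[O:2][C@H:7]1[C:11](C(F)(F)F)=[C:4]2C>>C[c:5]1[cH:9][cH:3][c:4](C)[c:11](C(F)(F)F)[cH:7]1.O=[C:1]=[O:2]`. The step drawn here, read from left to right, is a retro-Diels-Alder loss of carbon dioxide from the bicyclic adduct of a 2-pyrone and an alkyne.

Read the left side slowly. C1 is a carbonyl carbon, and it is bonded to C3 and to the ring oxygen O2. O2 in turn is bonded to C7. That two-atom bridge spans C3 and C7 across a six-membered carbon ring built from C3, C4, C11, C7, C5 and C9. C11 carries the trifluoromethyl group, while C4 and C5 each carry a methyl group. On the right side the bridge has left as carbon dioxide. C3-C1 and C7-O2 break, and the six carbons remain as a benzene ring.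

Now the forecaster's reasoning. The forecaster reasoned that trading the bicyclic framework for a benzene ring and carbon dioxide would give a large driving force. It expected the trifluoromethyl group on C11 to make positive character at C7 unfavourable, and that should hold back the cleavage of C7-O2. The forecaster thought that the acyl carbon C1 would already ready itself to join carbon dioxide, and that C3-C1 would be the bond stretched further. Both bonds should be substantially stretched at the saddle point, with C3-C1 a little longer than C7-O2. For the barrier, the forecaster argued that the reorganisation of the electrons would have to be well under way at the saddle point. It expected the trifluoromethyl group to raise the cost slightly. The forecaster judged the saddle point to be central, since it expected a strongly downhill step with both bonds substantially stretched.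

Now to the optimised structures, one bond at a time. For the carbon-carbon bond the calculation has C3-C1 measuring 1.55 Å at the reactant end of the path, and next comes C3-C1 measuring 1.75 Å at the transition state. The forecast of 2.20 Å for C3-C1 was 0.45 Å too long. The carbon-oxygen bond is the next to look at: the path has C7-O2 measuring 1.46 Å at the reactant end of the path, and then C7-O2 measuring 1.93 Å at the transition state. The forecast of 2.05 Å for C7-O2 was 0.12 Å too long, which counts as a hit. The guess that C3-C1 would be the longer and more stretched bond at the saddle point does not hold: C7-O2 is both longer and stretched further.

What moves at the saddle point? The optimised structure there has a single imaginary frequency of 563i cm-1. Of the stretching of the two breaking bonds in the imaginary mode, C3-C1 makes up 44%. The path runs in one stage.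

Bonds can also be weighed by their order. The bond orders are of Wiberg's kind, in the IAO basis and the charges are IAO charges, at B3LYP-D3(BJ)/def2-SVP. The saddle point shows a bond order of 0.65 for C3-C1 at the transition state and a bond order of 0.44 for C7-O2. C3-C1 has made 29% of its change in bond order, and C7-O2 has made 51% of its change in bond order. On average the two breaking bonds stand at 40% of their change in bond order. The blind forecast that the transition state would be central does not hold: the saddle point is early.

That leaves the energy of the step. Unless something else is named, an energy here is an electronic energy with zero-point energy at ωB97M-V/def2-TZVP on geometries from B3LYP-D3(BJ)/def2-SVP in the gas phase, and a barrier is counted from the minimum at the reactant end of the path. Between the two ends of the path stands a reaction energy in electronic energy with zero-point energy between the minima at the two ends of the path at ωB97M-V/def2-TZVP//B3LYP-D3(BJ)/def2-SVP in the gas phase that comes to -46.2 kcal/mol.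

What of a surrounding medium? Going from the gas phase to the SMD (solvation model based on density) continuum model of acetonitrile at B3LYP-D3(BJ)/def2-SVP, in electronic energy, moves the barrier, counted from the reactant at its lowest located minimum, by 0.8 kcal/mol, which counts as about the same. Going from the gas phase to the SMD (solvation model based on density) continuum model of toluene at B3LYP-D3(BJ)/def2-SVP, in electronic energy, moves the barrier, counted from the reactant at its lowest located minimum, by 0.4 kcal/mol, which counts as about the same.

The climb itself comes at the end, with the methods side by side. With the saddle point and the minima on both sides kept as optimised at B3LYP-D3(BJ)/def2-SVP, the barrier in electronic energy with zero-point energy above the minimum at the reactant end of the path in the gas phase comes to 14.3 kcal/mol at B3LYP-D3(BJ)/def2-SVP, 13.7 kcal/mol at B3LYP/6-31G(d), 13.3 kcal/mol at B3LYP-D3(BJ)/6-31G(d), 18.9 kcal/mol at M06-2X/def2-TZVP and 18.5 kcal/mol at ωB97M-V/def2-TZVP. The blind forecast of 27.0 kcal/mol for the barrier in electronic energy with zero-point energy above the minimum at the reactant end of the path at ωB97M-V/def2-TZVP//B3LYP-D3(BJ)/def2-SVP in the gas phase was 8.5 kcal/mol too high.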